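`COC(=O)[C:4]1=[CH:6][CH:5]=[CH:2]C1.FC(F)(F)[CH:8]=[O:1]>>COC(=O)[C@@:4]12C[C@@H:2]([CH:5]=[CH:6]1)[C@H:8](C(F)(F)F)[O:1]2`

`C[C:4]1=[CH:6][CH:5]=[CH:2]C1.FC(F)(F)[CH:8]=[O:1]>>C[C@@:4]12C[C@@H:2]([CH:5]=[CH:6]1)[C@H:8](C(F)(F)F)[O:1]2`

The two reactions drawn here belong to one class: read from left to right, each is a hetero-Diels-Alder reaction of a diene with a heterodienophile.

The single change between the two structures: C4 carries a methoxycarbonyl group in the methoxycarbonyl member and a methyl group in the methyl member. Everything else in the two drawings is shared, so one account covers both. The diene is a substituted cyclopentadiene, a five-membered ring made of C4, C6, C5, C2 and one unlabelled methylene carbon, drawn with double bonds at C6-C4 and C2-C5. The heterodienophile is an aldehyde: C8 is double-bonded to O1 and carries a trifluoromethyl group.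

Bond changes, once for both members: C2-C8 forms and C4-O1 forms. Nothing breaks outright. C8-O1 drops to a single bond, C6-C4 drops to a single bond, C2-C5 drops to a single bond, and C5-C6 rises to a double bond.

The varied group stands directly on a reacting atom, C4.

Products: each one is a bridged bicycle. A new six-membered ring runs through C4, O1, C8, C2, C5 and C6, and the methylene carbon bridges C4 and C2. In the product, C4 is bonded to O1, C6, the methylene carbon and the varied group, and C8 still carries the trifluoromethyl group.

The geometries come from B3LYP-D3(BJ)/def2-SVP for both kinds of energy, the harmonic frequencies from the same level; at 1.0 kcal/mol or less a gap counts as too close to call; the two barriers have the same kind of zero: the separated molecules; the level and the medium stay the same throughout: B3LYP-D3(BJ)/def2-SVP, in the gas phase; 298.15 K and 1 atm, ideal gas, are the conditions of the free energies; two freely moving molecules have become one body at the saddle point, which trades translation and rotation for vibration, and the free energy counts this trade where the electronic energy does not.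

In electronic energy the calculation gives 11.0 kcal/mol for the methoxycarbonyl member and 4.1 kcal/mol for the methyl member: the methyl member has the lower barrier, by 6.9 kcal/mol.

In free energy one finds a barrier of 26.8 kcal/mol for the methoxycarbonyl member and of 19.8 kcal/mol for the methyl member: the two lie 7.0 kcal/mol apart, and the methyl member has the lower barrier.

Between electronic energy and free energy the two barriers move by +15.8 kcal/mol (the methoxycarbonyl member) and +15.7 kcal/mol (the methyl member); taken as the methyl member's barrier less the methoxycarbonyl member's, the gap is -6.9 kcal/mol in electronic energy and -7.0 kcal/mol in free energy, a move of 0.1 kcal/mol.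

Among 509 counted pairs that 516 reactions of the class form, a single barrier moves by a median of 15.2 kcal/mol, the gap of a pair by a median of 0.4 kcal/mol, signs left aside; eight of ten gaps stay within 0.7 kcal/mol; counted over the 357 pairs whose gap is called in electronic energy: the same order in free energy in 325, the other order in none, too close to call in 32; this pair is one of those counted.

When a further pair of the class is taken up, the gap in electronic energy stands for the gap in free energy, give or take 0.7 kcal/mol in eight cases of ten; a barrier by itself moves by 15.2 kcal/mol in the median, at least twice as far as a gap (0.4 kcal/mol); how true the harmonic treatment is lies outside these numbers.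

This pair's gap moves by 0.1 kcal/mol, within the allowance of 0.7 kcal/mol; the methyl member has the lower barrier in electronic energy and in free energy alike: the order holds.

How often such an estimate holds was counted on some computed cases of the class; for further cases it may hold less often.

The members are compared by their exo transition states, and the endo ones are left out.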